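`C[Si](C)(C)O[C@@H:5]1[CH:9]=[CH:6][C:7]1=O`

A trimethylsiloxy group sits on the ring carbon C5 and a carbonyl group on its neighbour C7 in the step `C[Si](C)(C)O[C@@H:5]1[CH:9]=[CH:6][C:7]1=O>>C[Si](C)(C)O/[CH:5]=[CH:9]\[CH:6]=[C:7]=O`. The reactant holds one four-membered ring. C9 and C6 carry one hydrogen each and share the ring double bond. The step drawn here, read from left to right, is an electrocyclic ring opening of a cyclobutenone to a vinylketene. C7-C5 breaks. C7-C6 rises to a double bond, C9-C5 rises to a double bond, and C6-C9 drops to a single bond. In the product the siloxy oxygen and C6 stand on the same side of the C5-C9 double bond.

The forecaster reasoned that the siloxy group would have to rotate inward, toward the ketene end, to reach this product. It reasoned that an oxygen on this terminus should prefer outward rotation, and that inward rotation should carry an electronic penalty. The forecaster expected the silyl group to come into contact with the chain as well. The barrier should stand above those of the outward alternative and the unsubstituted ring. For the reaction energy, the forecaster reasoned that losing the four-membered ring should help, and that conjugation of the oxygen lone pair in the open chain should help too. It expected the exchange of a conjugated enone for a ketene and the siloxy group near C6 to count against the opening. On balance the opening should be uphill.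

The level is ωB97M-V/def2-TZVP//B3LYP-D3(BJ)/def2-SVP in the gas phase and the energies are given in electronic energy, unless something else is named; a barrier is counted from the reactant at its lowest located minimum. How high is the saddle point? With the saddle point and the minima on both sides kept as optimised at B3LYP-D3(BJ)/def2-SVP, the barrier in electronic energy above the reactant at its lowest located minimum in the gas phase comes to 34.1 kcal/mol at B3LYP-D3(BJ)/def2-SVP, 36.9 kcal/mol at M06-2X/6-311+G(d,p), 38.1 kcal/mol at ωB97X-D/def2-TZVP and 37.8 kcal/mol at ωB97M-V/def2-TZVP. On the barrier itself, the blind forecast of 31.0 kcal/mol for the barrier in electronic energy above the reactant at its lowest located minimum at ωB97M-V/def2-TZVP//B3LYP-D3(BJ)/def2-SVP in the gas phase was 6.8 kcal/mol too low. The same saddle point can be compared against the level of its own geometry. Going from B3LYP-D3(BJ)/def2-SVP to M06-2X/6-311+G(d,p)//B3LYP-D3(BJ)/def2-SVP, in electronic energy in the gas phase, raises the barrier, counted from the reactant at its lowest located minimum, by 2.8 kcal/mol. Likewise, going from B3LYP-D3(BJ)/def2-SVP to ωB97X-D/def2-TZVP//B3LYP-D3(BJ)/def2-SVP, in electronic energy in the gas phase, raises the barrier, counted from the reactant at its lowest located minimum, by 4.0 kcal/mol.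

Solvent enters last, through four continuum treatments. In one pair, going from the gas phase to a conductor-like polarizable continuum model of acetonitrile at B3LYP-D3(BJ)/def2-SVP, in electronic energy, moves the barrier, counted from the reactant at its lowest located minimum, by 0.7 kcal/mol, which counts as about the same, and going from the gas phase to a conductor-like polarizable continuum model of toluene at B3LYP-D3(BJ)/def2-SVP, in electronic energy, moves the barrier, counted from the reactant at its lowest located minimum, by 0.4 kcal/mol, which counts as about the same. In the other pair, going from the gas phase to the SMD (solvation model based on density) continuum model of acetonitrile at B3LYP-D3(BJ)/def2-SVP, in electronic energy, raises the barrier, counted from the reactant at its lowest located minimum, by 1.2 kcal/mol, and going from the gas phase to the SMD (solvation model based on density) continuum model of toluene at B3LYP-D3(BJ)/def2-SVP, in electronic energy, moves the barrier, counted from the reactant at its lowest located minimum, by 0.9 kcal/mol, which counts as about the same.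

What remains is where the step leads, the open chain. The path ends with a -7.2 kcal/mol reaction energy in electronic energy between the minima at the two ends of the path at ωB97M-V/def2-TZVP//B3LYP-D3(BJ)/def2-SVP in the gas phase. The same path also has a -10.7 kcal/mol reaction energy in electronic energy between the minima at the two ends of the path at B3LYP-D3(BJ)/def2-SVP in the gas phase. The opening carries a -7.2 kcal/mol reaction energy in electronic energy between the separate, relaxed molecules of the two sides at ωB97M-V/def2-TZVP//B3LYP-D3(BJ)/def2-SVP in the gas phase. The blind forecast of 4.0 kcal/mol for the reaction energy in electronic energy between the separate, relaxed molecules of the two sides at ωB97M-V/def2-TZVP//B3LYP-D3(BJ)/def2-SVP in the gas phase was 11.2 kcal/mol too high.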